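`[H]/[N:7]=[C:2](\C)[CH2:9][CH:8]=C`

Student: If I swap the methyl group on C2 for a methoxy group, what does that do to the barrier of this vinyl shift from carbon to nitrogen?

Tutor: Look at the drawings before any number. The methyl member is `[H]/[N:7]=[C:2](\C)[CH2:9][CH:8]=C>>C=[CH:8][NH:7][C:2](C)=[CH2:9]` and the methoxy member is `[H]/[N:7]=[C:2](\OC)[CH2:9][CH:8]=C>>C=[CH:8][NH:7][C:2](OC)=[CH2:9]`. In each reactant C2 carries a double bond to N7, a single bond to the methylene carbon C9, and the group that varies. C9 in turn holds C8, the inner carbon of a vinyl group. In each product C8 sits on N7. C8-N7 forms. C9-C8 breaks. C9-C2 rises to a double bond. C2-N7 drops to a single bond. The reacting atoms N7, C2, C9 and C8 make a ring of four atoms at the transition state. The varied group stands on C2, an atom that neither takes on nor gives up a neighbour but whose two ring bonds both change their order.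

A forecaster who saw only the structures expected positive character to build on C2 and N7 at the saddle point. The forecaster reasoned that a methyl group would help with that charge only weakly. It reasoned that the oxygen lone pair of the methoxy group could spread the charge onto oxygen. The forecaster thought the reactant would have some of this conjugation too, and it expected the margin to be dampened by that. The forecaster also expected the methoxy product to be helped by conjugation of the oxygen with the new double bond. It therefore expected the methoxy member to have the lower barrier, by a moderate margin.

A word on conventions: barriers are counted from the reactant as the data set optimised it on its own; unless something else is named they are given in electronic energy, in the gas phase, at B3LYP-D3/TZVP. The energies are the RGD1 data set's own, at B3LYP-D3/TZVP; the set assigned each saddle point to its reaction with a trained classifier and reports no path followed from any of them at a DFT level; bond orders and charges are ours, at B3LYP-D3(BJ)/def2-SVP on the data set's geometries. As to which member sits where, the blind forecast that the methoxy member would have the lower barrier does not hold: the barrier in electronic energy at B3LYP-D3/TZVP in the gas phase (above the reactant as the data set optimised it on its own) for the methyl member, 73.0 kcal/mol, is lower than that for the methoxy member, 76.2 kcal/mol. The blind forecast of 3.0 kcal/mol for the gap by which the methoxy member would lie below the other, both barriers taken in electronic energy at B3LYP-D3/TZVP in the gas phase (above the reactant as the data set optimised it on its own), came out 6.2 kcal/mol too large. Stated from one member to the other, the barrier in electronic energy at B3LYP-D3/TZVP in the gas phase (above the reactant as the data set optimised it on its own) of the methoxy member lies 3.2 kcal/mol above that of the methyl member.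

Now the two saddle points. Bear in mind that by bond order is meant the Wiberg bond order in the IAO basis, at B3LYP-D3(BJ)/def2-SVP on the data set's geometries. The new bond to nitrogen and the breaking carbon-carbon bond are the natural pair to ask about. At the transition state of the methyl member, C9-C8 is less advanced than C8-N7. At the transition state of the methoxy member, C9-C8 is less advanced than C8-N7. Side by side, the two members are about the same in the mean share of their change in bond order that the two forming and breaking bonds have made, the share of its change in bond order that C8-N7 has made and the share of its change in bond order that C9-C8 has made, all at the transition state, and the transition state is central in both members. On how evenly all four bonds change, the synchronicity at the transition state of the methyl member, 0.62, is smaller than that at the transition state of the methoxy member, 0.69. What remains is the product side of each step: the reaction energy in electronic energy at B3LYP-D3/TZVP in the gas phase (between the molecules of the two sides, each as the data set optimised it on its own) for the methyl member, 2.1 kcal/mol, is lower than that for the methoxy member, 8.2 kcal/mol.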